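`CC[C:2]#[N+:9][N-:3]c1ccccc1.C[C:8]#[CH:5]`

The bonds to make are C2-C8 and N3-C5, and the labels stand on the drawing of the step: `CC[C:2]#[N+:9][N-:3]c1ccccc1.C[C:8]#[CH:5]>>CC[c:2]1[n:9][n:3](-c2ccccc2)[cH:5][c:8]1C`. As drawn, from left to right, this step is a 1,3-dipolar cycloaddition of a nitrile imine to an alkyne. One molecule, `CC[C:2]#[N+:9][N-:3]c1ccccc1`, is an open chain of three atoms, C2, N9 and N3. C2 carries an ethyl group and is joined by a triple bond to N9, which bears the formal positive charge. N3 bears the formal negative charge and carries a phenyl group. The other molecule, `C[C:8]#[CH:5]`, is propyne: C8 carries a methyl group, C5 carries a hydrogen, and a triple bond joins the two carbons. The product, `CC[c:2]1[n:9][n:3](-c2ccccc2)[cH:5][c:8]1C`, is a pyrazole, a five-membered ring of C2, N9, N3, C5 and C8. Its ethyl-bearing C2 is bonded to the methyl-bearing C8, and its phenyl-bearing N3 is bonded to C5, the ring carbon with the hydrogen. C2-N9 and C8-C5, each drawn triple in its reactant, are ring bonds in the product, and the product is drawn with no formal charges. Every barrier here is an electronic energy at B3LYP-D3(BJ)/def2-SVP; every structure stays as optimised in the gas phase; a solvent model changes the energy alone; barriers are heights above the separated molecules. The barrier of this step is 6.2 kcal/mol in the gas phase, 7.8 kcal/mol in a conductor-like polarizable continuum model of acetonitrile; the shift with the change of medium is +1.6 kcal/mol. Taking the 341 counted steps of the class together, the same change of medium shifts the barrier by +2.1 kcal/mol in the median, and by +1.3 kcal/mol to +3.1 kcal/mol in eight of ten; this step is one of the counted; it lies within that span. When a further step of the class is taken up, the barrier in the conductor-like model of acetonitrile is estimated as the one in the gas phase plus 2.1 kcal/mol, plus or minus 1.0 kcal/mol (so far does the span reach from its median); that margin is on the change of medium alone. On the present step 6.2 kcal/mol plus 2.1 kcal/mol comes out at 8.3 kcal/mol, beside 7.8 kcal/mol computed in the conductor-like model of acetonitrile; the two lie 0.5 kcal/mol apart, inside the margin; had nothing been added, 1.6 kcal/mol would lie between the two.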